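At the reactant end of the path stands `N[C:1](=[O:2])/[C:8](N)=[CH:9]/O`, an open chain. C1 carries an amino group and is double-bonded to the oxygen O2. C1 is joined by a single bond to C8, which bears a second amino group. C8 is double-bonded to C9, and C9 carries a hydroxyl group and one hydrogen. O2 and C9 have no bond to each other in this drawing.

The product is `N[C:1]1=[C:8](N)[C@@H:9](O)[O:2]1`. Here O2 is bonded to C9, so a ring of four atoms has closed: C1, C8, C9 and O2. Reading the two drawings side by side gives the list of changes. C9-O2 forms. C8-C9 drops to a single bond. C1-C8 rises to a double bond. C1-O2 drops to a single bond. The two amino groups and the hydroxyl group stay where they were, each on its own carbon. All four reacting atoms lie in the new ring, and the transition state has the same ring of four atoms.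

Several things are open. How long is the gap between C9 and O2 at the points along the way, and what does each point cost in energy? Where on the path does the transition state lie? Do the four bonds change in one go or in separate stages? How high is the barrier?

Two conventions come before any number. As to the energies, energies are given in electronic energy at B3LYP-D3(BJ)/def2-SVP in the gas phase, unless something else is named, and a barrier is counted from the minimum at the reactant end of the path. As to the electronic quantities, the charges are IAO charges and the bond orders are of Wiberg's kind, in the IAO basis.

The place to look at the start of the stretch is the gap between the carbonyl oxygen and the carbon that bears the hydroxyl group. The calculation finds that 2% into the stretch of the path in which the bonds change, the electronic energy at B3LYP-D3(BJ)/def2-SVP in the gas phase stands at 29.9 kcal/mol above the minimum at the reactant end of the path; C9-O2 is 2.35 Å long (bond order 0.08).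

How is the change spread over the four bonds? According to the calculation, along the path the bonds change in one stage.

When does the new bond of the ring pass the middle of its own change? The calculation finds that C9-O2 reaches half of its change at 54% of the stretch of the path in which the bonds change.

Where does the top of the path stand? In the calculation the transition state comes at 59% of that stretch. As to its character, judged by how far the bond changes have come, the transition state is central.

How high is that top? The calculation gives a barrier of 48.5 kcal/mol in electronic energy above the minimum at the reactant end of the path at B3LYP-D3(BJ)/def2-SVP in the gas phase. On the same geometries, a second calculation gives a barrier of 47.2 kcal/mol in electronic energy above the minimum at the reactant end of the path at ωB97M-V/def2-TZVP//B3LYP-D3(BJ)/def2-SVP in the gas phase.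

What remains is a look at the ring beyond the transition state, again at the distance between C9 and O2 and at the energy there. The calculation finds that 75% into the stretch of the path in which the bonds change, the electronic energy at B3LYP-D3(BJ)/def2-SVP in the gas phase stands at 47.0 kcal/mol above the minimum at the reactant end of the path; C9-O2 is 1.77 Å long (bond order 0.62).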